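Read the drawing first: `O=[C:9]1[CH:4]=[C:8](C2OCCO2)[C@H:7]1Cl>>O=[C:9]=[CH:4]/[C:8](C1OCCO1)=[CH:7]/Cl`. Chlorine and one hydrogen sit on C7. Next to it, C8 carries a five-membered ring with two oxygen atoms, an acetal group. C9 is the carbonyl carbon, and C4 carries one hydrogen. On the right of the arrow the C9-C7 bond is gone, C9-C4 and C8-C7 have risen to double bonds, and C4-C8 has dropped to a single bond.

The step drawn here, read from left to right, is an electrocyclic ring opening of a cyclobutenone to a vinylketene.

How high is the climb, and where does it end? From the structures alone there are only expectations. The forecaster reasoned that the chlorine would rotate outward as the C9-C7 bond stretched. The forecaster argued that a group with lone pairs should prefer that direction. That preference should make the path somewhat easier than the opening of the unsubstituted ring. The acetal group on C8 should act as a spectator and should change the barrier only marginally. For the end of the step, the forecaster weighed the opening of the ring against the cost of a cumulated ketene. It expected the open form to end above the ring, and it thought neither the chlorine nor the acetal would tip that balance.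

A barrier means nothing until its terms are fixed. The level is ωB97M-V/def2-TZVP//B3LYP-D3(BJ)/def2-SVP in the gas phase and the energies are given in electronic energy, unless something else is named; a barrier is counted from the reactant at its lowest located minimum. On these terms the calculation has a barrier of 25.5 kcal/mol in electronic energy above the reactant at its lowest located minimum at ωB97M-V/def2-TZVP//B3LYP-D3(BJ)/def2-SVP in the gas phase. The blind forecast of 26.0 kcal/mol for the barrier in electronic energy above the reactant at its lowest located minimum at ωB97M-V/def2-TZVP//B3LYP-D3(BJ)/def2-SVP in the gas phase came out 0.5 kcal/mol too high, which counts as a hit.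

But which energy is meant? With zero-point motion included, the saddle point stands at a barrier of 23.8 kcal/mol in electronic energy with zero-point energy above the reactant at its lowest located minimum at ωB97M-V/def2-TZVP//B3LYP-D3(BJ)/def2-SVP in the gas phase. Free energy with harmonic modes brings a barrier of 23.7 kcal/mol in free energy (harmonic, 1 atm) above the reactant at its lowest located minimum at ωB97M-V/def2-TZVP//B3LYP-D3(BJ)/def2-SVP in the gas phase. The treatment of the low modes then gives a barrier of 23.8 kcal/mol in free energy (low modes after Grimme, 1 atm) above the reactant at its lowest located minimum at ωB97M-V/def2-TZVP//B3LYP-D3(BJ)/def2-SVP in the gas phase. The standard state of a free energy for a dissolved species is the reference concentration to which that free energy is referred. The low-mode treatment on that reference gives a barrier of 23.8 kcal/mol in free energy (low modes after Grimme, 1 M) above the reactant at its lowest located minimum at ωB97M-V/def2-TZVP//B3LYP-D3(BJ)/def2-SVP in the gas phase.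

How far does the number depend on the method, with the geometries held fixed? The barrier in electronic energy above the reactant at its lowest located minimum in the gas phase, always with the saddle point and the minima on both sides as optimised at B3LYP-D3(BJ)/def2-SVP, comes to 23.1 kcal/mol at B3LYP-D3(BJ)/def2-SVP, 25.9 kcal/mol at M06-2X/6-31G(d), 25.4 kcal/mol at PBE0-D3(BJ)/def2-SVP, 26.6 kcal/mol at ωB97X-D/6-311+G(d,p) and 25.5 kcal/mol at ωB97M-V/def2-TZVP.

Does a surrounding medium move the saddle point? Going from the gas phase to the SMD (solvation model based on density) continuum model of acetonitrile at B3LYP-D3(BJ)/def2-SVP, in electronic energy, raises the barrier, counted from the reactant at its lowest located minimum, by 1.3 kcal/mol. Next, going from the gas phase to the SMD (solvation model based on density) continuum model of toluene at B3LYP-D3(BJ)/def2-SVP, in electronic energy, moves the barrier, counted from the reactant at its lowest located minimum, by 1.0 kcal/mol, which counts as about the same.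

Where does the step lead? The path ends with a reaction energy in electronic energy between the minima at the two ends of the path at ωB97M-V/def2-TZVP//B3LYP-D3(BJ)/def2-SVP in the gas phase that comes to -1.2 kcal/mol. The last figure is a reaction energy in electronic energy between the separate, relaxed molecules of the two sides at ωB97M-V/def2-TZVP//B3LYP-D3(BJ)/def2-SVP in the gas phase that comes to -4.1 kcal/mol. The blind forecast of 5.0 kcal/mol for the reaction energy in electronic energy between the separate, relaxed molecules of the two sides at ωB97M-V/def2-TZVP//B3LYP-D3(BJ)/def2-SVP in the gas phase came out 9.1 kcal/mol too high.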